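On seeing `CCC[NH2+:10][C@@](OCC(F)(F)F)([C@@H](CCO)On1c(=O)[nH]c2cc(Cl)ccc2c1=O)[O-:7].c1cc[nH:5][c:9](=[O:3])c1>>CCC[NH:10][C@@](OCC(F)(F)F)([C@@H](CCO)On1c(=O)[nH]c2cc(Cl)ccc2c1=O)[OH:7].c1cc[n:5][c:9]([OH:3])c1`, the forecaster thought that the pyridone would work at both of its ends at once. N5 would give H5 to O7, and O3 would take H10 from N10.

The drawing shows a proton relay via 2-pyridone that turns a zwitterionic tetrahedral adduct into the neutral form.

Read off the drawing, the substrate carries a positive charge on N10 and a negative charge on O7, and both atoms are bonded to the same tetrahedral carbon, which also bears the trifluoroethoxy group. In the pyridone, N5 carries H5, and its neighbour C9 carries O3. Two bonds form, O7-H5 and H10-O3, and two break, N10-H10 and N5-H5. O3-C9 becomes single, and the ring on the right of the drawing has a hydroxyl group on C9.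

The forecaster reasoned that the charge separation in the substrate would be very costly. It argued that removing it should be strongly downhill, with a small penalty for the tautomer change of the pyridone. The forecaster pictured both protons held in place and stretched in the reactants, so that the heavy atoms would need to move very little. The forecaster concluded that these two points should keep the barrier down.

For the lengths, the forecaster judged O7 to be the hungriest site, and it thought the N5-H5 bond fairly acidic. It expected H5 to be the proton that moves first. It pictured H5 close to the midpoint between N5 and O7 at the transition state, nearly shared by the two atoms.

A neural network potential named OrbMol v2 produced both geometries and energies. Counting starts at the minimum at the start of the path, with gas-phase electronic energy, if nothing else is said; at the reactant end the molecules lie together as a single complex.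

How high is the step? It needs a 6.5 kcal/mol barrier. The blind forecast of 3.0 kcal/mol for the barrier ended up 3.5 kcal/mol too low. The path was traced from a single initial conformer.

Next come the bonds around H10. The reactants have N10-H10 at 1.04 Å at the reactant end, and the saddle point has N10-H10 of length 1.17 Å at the transition state. On the oxygen side of that proton, the transition state has H10-O3 at 1.34 Å at the saddle, and the product has H10-O3 measuring 1.00 Å at the path's end.

The bond orders are Wiberg's, computed with GFN2-xTB. Around H10, the transition state shows a bond order of 0.57 for N10-H10 at the saddle point and a bond order of 0.31 for H10-O3. The ring carbon and its oxygen show a bond order of 1.32 for O3-C9. Around H5, the saddle point shows a bond order of 0.24 for N5-H5 and a bond order of 0.61 for O7-H5.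

Now the lengths around H5. The reactants have N5-H5 measuring 1.05 Å at the path's reactant end, and the transition state shows N5-H5 at 1.47 Å at the transition state. The forecast of 1.20 Å for N5-H5 turned out 0.27 Å too short.

On the oxygen side, the product has O7-H5 at 1.00 Å at the path's product end, and the transition state shows O7-H5 measuring 1.08 Å in the transition state. The guess of 1.32 Å for O7-H5 came out 0.24 Å too long. The potential approximates ωB97M-V in def2-TZVPD. The energy of the saddle point was lowered by three tenths of a kcal/mol, to agree with DFT on steps of this kind.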